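`C[C:8]1=[C:5](Br)[C@@H:3]2[O:2][C:9](=O)[C@@:11]1(C(F)(F)F)[CH:1]=[CH:7]2>>O=[C:9]=[O:2].C[c:8]1[c:11](C(F)(F)F)[cH:1][cH:7][cH:3][c:5]1Br`

`CS[C:5]1=[C:8](C)[C@@:11]2(C(F)(F)F)[C:9](=O)[O:2][C@@H:3]1[CH:7]=[CH:1]2>>O=[C:9]=[O:2].CS[c:5]1[cH:3][cH:7][cH:1][c:11](C(F)(F)F)[c:8]1C`

One class holds both reactions shown: taken from left to right as drawn, either one is a retro-Diels-Alder loss of carbon dioxide from the bicyclic adduct of a 2-pyrone and an alkyne.

Same in the bromo member and the methylthio member: the left-hand side is one bicyclic molecule with bridgeheads C3 and C11, tied by three bridges of two atoms each. These are C1 and C7 with their double bond, C5 and C8 with theirs, and the ester bridge of O2 and C9. C11 carries the trifluoromethyl group, C8 the methyl group, C3 a hydrogen. The right-hand side of each reaction is two molecules: carbon dioxide, holding C9, O2 and the carbonyl oxygen on C9, and a benzene ring built from C1, C7, C3, C5, C8 and C11.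

The bonds that are lost are C11-C9 and C3-O2. No two atoms unbonded on the left are bonded on the right. The new bonding lies in pairs already joined: O2-C9 rises to a double bond in carbon dioxide, and C11-C1, C11-C8, C7-C3 and C3-C5, single on the left, gain double-bond character in the ring. C1-C7 and C8-C5, drawn double on the left, are ring bonds of the benzene ring on the right.

The one changed group sits on C5: a bromine atom in the bromo member, a methylthio group, attached through sulfur, in the methylthio member. On the left, C5 is an end of C8-C5 and C3-C5 and stands next to C3, the atom that parts from O2. On the right, the group is on the same carbon, a ring atom flanked by C3 and C8.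

One definition serves both members: right-hand side less left-hand side, taken between the separate, relaxed molecules of the two sides; structures are not part of the comparison: reactants and products are those optimised at B3LYP-D3(BJ)/def2-SVP for both levels; reaction energies are ranked with their signs, the more negative being the lower, and not ranked at 1.0 kcal/mol or less apart; neither the kind of energy nor the medium changes: each number is an electronic reaction energy in the gas phase. At M06-2X/def2-TZVP the reaction energy of the bromo member is -47.3 kcal/mol and that of the methylthio member -46.2 kcal/mol, so that the bromo member lies 1.1 kcal/mol lower. At ωB97M-V/def2-TZVP the bromo member shows a reaction energy of -44.6 kcal/mol, the methylthio member one of -43.0 kcal/mol; the two differ by 1.6 kcal/mol, with the bromo member the lower. On paper, the methylthio member's reaction forwards and the bromo member's backwards add up to an exchange, whose energy is the methylthio member's reaction energy less the bromo member's. On going from M06-2X/def2-TZVP to ωB97M-V/def2-TZVP the reaction energy of the bromo member shifts by +2.7 kcal/mol, the one of the methylthio member by +3.2 kcal/mol; the difference reads +1.1 kcal/mol at M06-2X/def2-TZVP and +1.6 kcal/mol at ωB97M-V/def2-TZVP and so changes by 0.5 kcal/mol. In this class, where 329 pairs of 247 reactions are counted, the median shift of a reaction energy is 2.7 kcal/mol in size, the median change of a difference 0.2 kcal/mol; eight in ten differences change by 0.3 kcal/mol or less; 245 pairs can be ranked at M06-2X/def2-TZVP, and at ωB97M-V/def2-TZVP the ranking is unchanged in 231, reversed in none and lost, as too close, in 14; this pair is one of the pairs counted for the class. In the case of one more pair from this class, the difference at M06-2X/def2-TZVP serves as the estimate at ωB97M-V/def2-TZVP, to within 0.3 kcal/mol eight times out of ten; in 231 of the 245 ranked pairs the lower member stays the same; single reaction energies are shifted at least twice as much, 2.7 kcal/mol against 0.2 kcal/mol in the median; the accuracy of either level is not what these counts test. Held against that rule, this pair's difference changes by 0.5 kcal/mol, outside the rule's 0.3 kcal/mol; the ranking is the same both times: the bromo member lies lower at M06-2X/def2-TZVP and at ωB97M-V/def2-TZVP.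

How often such an estimate holds was counted on some computed cases of the class; for further cases it may hold less often.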